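Notes to self, starting from what is drawn. The reactant `C/[CH:5]=[CH:4]\[C:2](O)=[C:3](N)N` is a chain of four reacting carbons, C5, C4, C2, C3. C5 carries a methyl group and a hydrogen. C4 carries only a hydrogen. C2 carries a hydroxyl group. C3 carries two amino groups. The double bond between C4 and C5 is drawn cis, so the methyl group and C2 lie on the same side of it.

The product `C[CH:5]1[C:3](N)(N)[C:2](O)=[CH:4]1` is a ring of four carbons. C3-C5 forms and closes that ring. C2-C3 drops to a single bond, C2-C4 rises to a double bond, and C4-C5 drops to a single bond. C3 ends up with four single bonds, still holding both amino groups, and the hydroxyl group stays on the ring double bond at C2. The reacting atoms at the transition state make a ring of four atoms.

Now what one would guess from the structures alone. The forecaster reasoned that the amino and hydroxyl groups stabilise the open chain through conjugation, and that this would be lost once C3 becomes saturated. It reasoned that the small ring offers no real compensation, so the closure should cost energy. The forecaster concluded that the transition state would therefore be late. The forecaster held that ring closure of this kind is intrinsically costly, and that the unfavourable reaction energy would add to the barrier. The forecaster expected a single bond-forming motion with no intermediate on the way.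

Conventions for everything below: unless something else is named, an energy here is an electronic energy at B3LYP-D3(BJ)/def2-SVP in the gas phase, and a barrier is counted from the minimum at the reactant end of the path. Also, bond orders are Wiberg bond orders in the IAO basis.

Walking the path from the reactant end, the thing to watch is the distance between the two chain ends. Where is the top, and where do C3 and C5 stand there? The calculation gives that the transition state lies at 49% of the stretch of the path in which the bonds change, and at 49% of the stretch of the path in which the bonds change the electronic energy at B3LYP-D3(BJ)/def2-SVP in the gas phase is 44.3 kcal/mol above the minimum at the reactant end of the path, with C3-C5 at 2.25 Å (bond order 0.43).

How high is that in the end? The calculation gives a barrier of 44.3 kcal/mol in electronic energy above the minimum at the reactant end of the path at B3LYP-D3(BJ)/def2-SVP in the gas phase. On the same geometries, the second method gives a barrier of 45.5 kcal/mol in electronic energy above the minimum at the reactant end of the path at ωB97M-V/def2-TZVP//B3LYP-D3(BJ)/def2-SVP in the gas phase. On the height: the blind forecast of 40.0 kcal/mol for the barrier in electronic energy above the minimum at the reactant end of the path at B3LYP-D3(BJ)/def2-SVP in the gas phase came out 4.3 kcal/mol too low.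

On the location of the top: the blind forecast that the transition state would be late does not hold: judged by how far the bond changes have come, the transition state is central.

Next, look at the product end of the stretch, where the ring should be nearly in place. There the calculation finds that at 99% of the stretch of the path in which the bonds change the electronic energy at B3LYP-D3(BJ)/def2-SVP in the gas phase is 25.1 kcal/mol above the minimum at the reactant end of the path, with C3-C5 at 1.69 Å (bond order 0.86).

On the form of the path as a whole: the blind forecast that the path would run in one stage holds: the path has a single stage.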